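A: Faced with `Clc1ccc(C/[CH:1]=[O+:3]/[BH3-:9])cc1>>Clc1ccc(C[CH2:1][O:3][BH2:9])cc1`, the forecaster pictured a hydride on boron sliding across to the carbonyl carbon.

B: Give me the step by name, then read the drawing for me.

A: The step drawn here, read from left to right, is a hydride shift from boron to carbon in the Lewis adduct of a borane and a carbonyl compound.

A: On the left, B9 carries three hydrogens, H9 among them, and is bound to O3. O3 is joined to C1 by a double bond, with a formal plus on oxygen and a formal minus on boron. A methylene links C1 to a para-chlorophenyl ring. On the right, the former H9 stands on C1, two hydrogens remain on B9, and both formal charges are gone. So H9-C1 forms, B9-H9 breaks, and C1-O3 drops to a single bond.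

B: What did the forecaster make of the height of the climb?

A: The forecaster reasoned that oxygen bound to boron would leave C1 strongly hydride-accepting. It argued that the hydride would need to travel only a short distance. Those two points should give a low barrier.

B: And the groups around C1?

A: The forecaster judged the methylene an ordinary alkyl substituent that would donate slightly to C1. It reasoned that the chlorine would be too remote to count.

B: What look did it give the transition state?

A: The forecaster argued that the overall change would be strongly downhill. It reasoned that a strong carbon-hydrogen bond and a strong boron-oxygen bond would be gained for a weak boron-hydrogen bond and the carbonyl pi bond. That balance should place the transition state early. It expected the boron-hydrogen bond to be stretched only modestly and the forming carbon-hydrogen bond to be still long, with the hydride closer to boron than to carbon.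

B: Now the calculation. What marks the saddle point?

A: The optimised structure has a single imaginary frequency of 255i cm-1.

B: Start with the bond that breaks.

A: The starting structure has a B9-H9 distance of 1.22 Å at the reactant end of the path. The saddle point has a B9-H9 distance of 1.24 Å at the transition state, and the forecast of 1.38 Å for B9-H9 was 0.14 Å too long.

B: And the bond that forms?

A: The product carries an H9-C1 distance of 1.10 Å at the product end of the path. Back at the saddle point, the calculation places an H9-C1 distance of 2.11 Å at the transition state, and the forecast of 1.50 Å for H9-C1 was 0.61 Å too short.

B: What about the electrons at that point?

A: By bond order is meant the Wiberg bond order in the IAO basis, by charge the IAO charge, at B3LYP-D3(BJ)/def2-SVP. Boron starts with a charge of -0.25 e on B9 at the reactant end of the path, and the saddle point has a charge of -0.19 e on B9 at the transition state. The carbonyl carbon starts with a charge of 0.29 e on C1 at the reactant end of the path, and the saddle point has a charge of 0.33 e on C1 at the transition state.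

B: And the bonds themselves?

A: The saddle point has an H9-C1 bond order of 0.05, beside a B9-H9 bond order of 0.89. Around oxygen, the same structure has a C1-O3 bond order of 1.55 and a B9-O3 bond order of 0.53. H9-C1 stands at 3% of its change in bond order, and B9-H9 stands at 8% of its change in bond order. On average the two forming and breaking bonds stand at 6% of their change in bond order.

B: So what is the character of this saddle point?

A: The blind forecast that the transition state would be early holds: this is an early transition state.

B: Then the energies, from end to end.

A: Unless something else is named, an energy here is an electronic energy at ωB97M-V/def2-TZVP on geometries from B3LYP-D3(BJ)/def2-SVP in the gas phase, and a barrier is counted from the minimum at the reactant end of the path. Between the two structures the calculation arrives at a reaction energy of -39.1 kcal/mol in electronic energy between the minima at the two ends of the path at ωB97M-V/def2-TZVP//B3LYP-D3(BJ)/def2-SVP in the gas phase.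

B: And how high is the climb across the levels?

A: On the geometries optimised at B3LYP-D3(BJ)/def2-SVP, the saddle point's and those of the minima on both sides, the barrier in electronic energy above the minimum at the reactant end of the path in the gas phase comes to 15.5 kcal/mol at B3LYP-D3(BJ)/def2-SVP, 14.9 kcal/mol at B3LYP-D3(BJ)/6-31G(d), 14.6 kcal/mol at M06-2X/6-31G(d), 13.5 kcal/mol at ωB97X-D/6-311+G(d,p) and 13.6 kcal/mol at ωB97M-V/def2-TZVP. The blind forecast of 9.0 kcal/mol for the barrier in electronic energy above the minimum at the reactant end of the path at ωB97M-V/def2-TZVP//B3LYP-D3(BJ)/def2-SVP in the gas phase was 4.6 kcal/mol too low.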